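`[CH2:5]=[O+:9][O-:7].C[C:6](C)=[CH:8]C=O>>C[C:6]1(C)[O:7][O:9][CH2:5][C@@H:8]1C=O`

`[CH2:5]=[O+:9][O-:7].CC(=O)OC[CH:8]=[C:6](C)C>>CC(=O)OC[C@@H:8]1[CH2:5][O:9][O:7][C:6]1(C)C`

One class holds both reactions shown: taken from left to right as drawn, either one is a 1,3-dipolar cycloaddition of a carbonyl oxide to an alkene.

One group separates the two drawings: the formyl group on C8 of the formyl member is replaced by an acetoxymethyl group in the acetoxymethyl member. The left-hand side of each reaction holds two molecules. One is the carbonyl oxide, identical in both members: the methylene carbon C5 is double-bonded to the central oxygen O9, which carries the positive charge and is joined to the terminal O7, which carries the negative charge. The other is an alkene with its double bond between C8 and C6, and two methyl groups on C6. The right-hand side holds one molecule, a five-membered ring running C5, O9, O7, C6, C8 and back to C5, with both formal charges gone. Two bonds are new there, C5-C8 and O7-C6. C5-O9 drops to a single bond, and C8-C6 drops to a single bond; no bond between the labelled atoms is lost outright. On both sides of both reactions, the changed group stands directly on C8, an atom whose bonds change. In the formyl member, the group's carbonyl carbon is bonded to C8. In the acetoxymethyl member, the group's methylene carbon is bonded to C8, and the ester oxygen is attached to that methylene carbon.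

Neither the kind of energy nor the medium changes: each number is an electronic reaction energy in the gas phase; at neither level is a structure relaxed again: reactants and products stand as optimised at B3LYP-D3(BJ)/def2-SVP; right-hand side less left-hand side, taken between the separate, relaxed molecules of the two sides: that is either member's reaction energy; reaction energies are ranked with their signs, the more negative being the lower, and not ranked at 1.0 kcal/mol or less apart.

The formyl member has a reaction energy of -69.8 kcal/mol at M06-2X/def2-TZVP, the acetoxymethyl member one of -72.9 kcal/mol: a difference of 3.1 kcal/mol, and the acetoxymethyl member lies lower.

At ωB97M-V/def2-TZVP, -69.8 kcal/mol is computed as the reaction energy of the formyl member, -73.1 kcal/mol as that of the acetoxymethyl member; the difference comes to 3.3 kcal/mol, and the lower value belongs to the acetoxymethyl member.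

The difference, the acetoxymethyl member's reaction energy less the formyl member's, is itself a reaction energy: that of a formal exchange, the acetoxymethyl member's reaction run forwards and the formyl member's run backwards.

The shifts from M06-2X/def2-TZVP to ωB97M-V/def2-TZVP are 0.0 kcal/mol (the formyl member) and -0.2 kcal/mol (the acetoxymethyl member); with its sign, the difference is -3.1 kcal/mol before and -3.3 kcal/mol after the change, 0.2 kcal/mol apart.

From 175 reactions of this class 196 pairs were formed and counted: one reaction energy shifts by 0.3 kcal/mol and a pair's difference by 0.3 kcal/mol (median sizes); in eight pairs out of ten the difference changes by 0.5 kcal/mol at most; a lower member can be named at M06-2X/def2-TZVP in 128 pairs: at ωB97M-V/def2-TZVP the same member is lower in 121, the other in none, and the call is too close in 7; this pair is one of the pairs counted for the class.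

If a pair is a new one of this class, carry the difference at M06-2X/def2-TZVP over unchanged; eight times out of ten the difference at ωB97M-V/def2-TZVP lies within 0.5 kcal/mol of that; the ranking is kept in 121 of 128 ranked pairs; here the difference is no steadier than a single reaction energy, whose median shift is 0.3 kcal/mol against 0.3 kcal/mol; the 0.5 kcal/mol reflects how the differences scatter, not how accurate either level is.

The rule, applied to this pair, misses by 0.2 kcal/mol, within the 0.5 kcal/mol allowed; the acetoxymethyl member stays the lower member, at M06-2X/def2-TZVP and at ωB97M-V/def2-TZVP.

How often such an estimate holds was counted on some computed cases of the class; for further cases it may hold less often.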